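The question: for the step `CC[N+:2](=[CH2:7])[O-:4].FC(F)(F)C[C:5]#[CH:3]>>CC[N:2]1[CH2:7][C:5](CC(F)(F)F)=[CH:3][O:4]1`, how long are the two forming bonds at the transition state, where on the path does that transition state lie, and how high is the barrier?

The forecaster mistook C7 for the more nucleophilic terminus, which in a nitrone is the oxygen, and thought of C5 as the more electrophilic alkyne carbon. The step drawn here, read from left to right, is a 1,3-dipolar cycloaddition of a nitrone to an alkyne. Partner A is `[CH2:7]=[N+:2]([O-:4])CC`, which bears N2, O4 and C7, and partner B is `[CH:3]#[C:5]CC(F)(F)F`, which bears C3 and C5.

The drawn structures give the following. N2 carries the ethyl group and the formal positive charge, O4 carries the formal negative charge, and C7 is a methylene end doubly bonded to N2. C3 is the terminal alkyne carbon, and C5 bears the side chain that ends in the trifluoromethyl group. Two bonds form, C7-C5 and O4-C3, and a five-membered ring closes. C7-N2 drops to a single bond, and C5-C3 drops to a double bond. In the drawn product N2 is a neutral ring nitrogen bonded to O4, C7 and the ethyl group, and the side chain stays on C5.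

The forecast went on from that first thought. It reasoned that C7-C5 should therefore be the shorter forming bond at the transition state. The forecaster reasoned that O4 would reach C3 later and that O4-C3 would be the longer bond.

For the barrier, the forecaster reasoned that the triple bond would be more rigid and less polarizable than a comparable alkene, and that the barrier would be somewhat higher for that. The forecaster judged that inductive withdrawal by the trifluoromethyl group through the methylene spacer would help the barrier a little. The forecaster concluded that such an alkyne should still react at reasonable temperatures.

For the place on the path, the forecaster reasoned that a cycloaddition of this kind would be exothermic with a loose transition state. The forecaster concluded that the forming bonds would still be long against their product values and that the transition state would lie early.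

Now the calculation, starting from the saddle point. At this point the reacting atoms form a ring of five atoms. The saddle point has a single imaginary frequency of 423i cm-1, and the path has a single stage. Within that mode, C7-C5 makes up 64% of the stretching of the two forming bonds in the imaginary mode, and O4-C3 makes up 36% of the stretching of the two forming bonds in the imaginary mode.

The carbon-carbon bond comes next. The optimised structures place C7-C5 at 1.51 Å at the product end of the path and C7-C5 at 2.19 Å at the transition state. The forecast of 2.20 Å for C7-C5 proved 0.01 Å too long, which counts as a hit.

On the oxygen side the calculation has O4-C3 at 1.35 Å at the product end of the path and O4-C3 at 2.08 Å at the transition state. The forecast of 2.40 Å for O4-C3 proved 0.32 Å too long.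

How far have the bonds come at this point? Charges are IAO charges and bond orders are Wiberg bond orders in the IAO basis, at B3LYP-D3(BJ)/def2-SVP. The saddle point carries a C7-C5 bond order of 0.34 at the transition state and an O4-C3 bond order of 0.34. The bonds that the partners bring along stand at a C7-N2 bond order of 1.40, a C5-C3 bond order of 2.48 and an N2-O4 bond order of 1.23. C7-C5 stands at 34% of its change in bond order, and O4-C3 stands at 30% of its change in bond order. The two forming bonds have made 32% of their change in bond order on average, and C7-C5 and O4-C3 are about equally far along at the transition state. The blind forecast that the transition state would be early holds: the transition state is early.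

Next comes the flow of charge between the two molecules. Partner A has given up 0.06 e of charge at the transition state, and partner B has taken up 0.06 e of charge at the transition state.

Then the frontier orbitals. Partner A has the HOMO of partner A at -6.1 eV at B3LYP-D3(BJ)/def2-SVP and the LUMO of partner A at -0.7 eV at B3LYP-D3(BJ)/def2-SVP. Partner B has the HOMO of partner B at -7.9 eV at B3LYP-D3(BJ)/def2-SVP and the LUMO of partner B at 0.5 eV at B3LYP-D3(BJ)/def2-SVP. The gap from the HOMO of partner B to the LUMO of partner A at B3LYP-D3(BJ)/def2-SVP, 7.2 eV, is larger than the gap from the HOMO of partner A to the LUMO of partner B at B3LYP-D3(BJ)/def2-SVP, 6.6 eV.

The energies enter here. Here the level is ωB97M-V/def2-TZVP//B3LYP-D3(BJ)/def2-SVP in the gas phase, energies are told in electronic energy and a barrier is measured from the complex of the two partners, save where something else is named. Bending each partner into its saddle-point shape has a price, and the electronic distortion energy of partner A at B3LYP-D3(BJ)/def2-SVP in the gas phase, 11.4 kcal/mol, and that of partner B, 11.8 kcal/mol, are about the same. Against that price stands an electronic interaction energy of -16.6 kcal/mol between the two distorted partners at the transition state at B3LYP-D3(BJ)/def2-SVP in the gas phase. For the whole step the calculation has a reaction energy of -44.3 kcal/mol between the minima at the two ends of the path, in electronic energy at ωB97M-V/def2-TZVP//B3LYP-D3(BJ)/def2-SVP in the gas phase.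

What remains is the height of the climb. Keeping the structures of the saddle point and of the minima on both sides as B3LYP-D3(BJ)/def2-SVP gave them, the barrier in electronic energy above the complex of the two partners in the gas phase is 15.9 kcal/mol at B3LYP-D3(BJ)/def2-SVP, 20.4 kcal/mol at M06-2X/def2-TZVP, 17.8 kcal/mol at ωB97X-D/def2-SVP, 21.1 kcal/mol at ωB97X-D/def2-TZVP and 19.7 kcal/mol at ωB97M-V/def2-TZVP. The blind forecast of 17.0 kcal/mol for the barrier in electronic energy above the complex of the two partners at ωB97M-V/def2-TZVP//B3LYP-D3(BJ)/def2-SVP in the gas phase proved 2.7 kcal/mol too low.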